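Reading `[CH2:3]=[N+:9]=[N-:2].C[C:8]#[C:4]C(F)F>>C[C:8]1=[C:4](C(F)F)[N:2]=[N:9][CH2:3]1` as drawn, C8 of the alkyne carries a methyl group and C4 a difluoromethyl group, while C3, the carbon of diazomethane, bears only two hydrogens. As drawn, from left to right, this step is a 1,3-dipolar cycloaddition of a diazo compound to an alkyne. The diazo unit is a chain of three atoms, C3, N9 and N2, with the formal plus charge on N9 and the formal minus charge on the end nitrogen N2. Its two ends join the two alkyne carbons: C3-C8 forms at one end and N2-C4 forms at the other. C3-N9 drops to a single bond, and C8-C4 drops from a triple to a double bond. The product is a five-membered ring, uncharged as drawn, in which the methylene C3 now sits between N9 and C8, and the C8-C4 double bond carries the methyl and difluoromethyl groups. Geometries from B3LYP-D3(BJ)/def2-SVP; on them electronic energies in the gas phase, barriers from the complex of the two partners. At B3LYP-D3(BJ)/def2-SVP this step's barrier is 17.8 kcal/mol, at B3LYP-D3(BJ)/def2-TZVP 18.0 kcal/mol: a move by +0.2 kcal/mol. In its class 54 steps are computed alike, median move +0.7 kcal/mol; eight of ten are found in the span from 0.0 kcal/mol to +1.2 kcal/mol: this step lies inside that span. The barrier at B3LYP-D3(BJ)/def2-TZVP of a next step computed alike is estimated by its barrier at B3LYP-D3(BJ)/def2-SVP with the class's median added, give or take 0.7 kcal/mol: among the steps counted the allowance covered eight of ten or more. This step's own barriers, 17.8 kcal/mol at B3LYP-D3(BJ)/def2-SVP and 18.0 kcal/mol at B3LYP-D3(BJ)/def2-TZVP, differ by 0.2 kcal/mol; the sum comes to 18.5 kcal/mol with the median, 0.5 kcal/mol away: within the allowance; for this one step adding the median widens the miss. This step is not among the 54 steps counted.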